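`C[C:10](=[O:2])[CH:7]=[C:4]=[O:8].FC(F)(F)[C:1]#[CH:9]>>C[c:10]1[o:2][c:1](C(F)(F)F)[cH:9][c:4](=[O:8])[cH:7]1`

`C[C:10](=[O:2])[CH:7]=[C:4]=[O:8].Brc1ccc([C:1]#[CH:9])cc1>>C[c:10]1[o:2][c:1](-c2ccc(Br)cc2)[cH:9][c:4](=[O:8])[cH:7]1`

The pair shown is made of two reactions of a single class: from left to right as drawn, a [4+2] cycloaddition of an alpha-oxoketene with an alkyne to a 4H-pyran-4-one each time.

In the trifluoromethyl member and the 4-bromophenyl member alike, the left-hand side holds the same alpha-oxoketene, `C[C:10](=[O:2])[CH:7]=[C:4]=[O:8]`: a methyl group stands on the carbonyl carbon C10, whose oxygen is O2, and C10 is joined through C7 to the ketene carbon C4, which carries O8. The second molecule on the left-hand side is a terminal alkyne, with C1 and C9 joined by the triple bond and a hydrogen on C9: `[CH:9]#[C:1]C(F)(F)F` in the trifluoromethyl member, `[CH:9]#[C:1]c1ccc(Br)cc1` in the 4-bromophenyl member. The right-hand side of each reaction is a single molecule with a six-membered ring that contains one oxygen atom: `C[c:10]1[cH:7][c:4](=[O:8])[cH:9][c:1](C(F)(F)F)[o:2]1` for the trifluoromethyl member, `C[c:10]1[cH:7][c:4](=[O:8])[cH:9][c:1](-c2ccc(Br)cc2)[o:2]1` for the 4-bromophenyl member. In both reactions O2-C1 forms and C4-C9 forms, and these two new bonds close the ring. No connection between atoms is lost. Among the connections already present, O2-C10 drops to a single bond, C7-C4 drops to a single bond and C10-C7 rises to a double bond; C1-C9, a triple bond on the left-hand side, is a double bond on the right-hand side. The one group that is changed is the substituent on C1: the trifluoromethyl group in the trifluoromethyl member, the 4-bromophenyl group in the 4-bromophenyl member. On each side this group stands directly on C1, one of the atoms whose bonds change: on the left-hand side C1 is an alkyne carbon, on the right-hand side a ring carbon bonded to O2 and C9.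

The reaction energies compared are electronic ones, for the gas phase; lower means further towards the negative; at 1.0 kcal/mol or less apart, two reaction energies are too close to call; at neither level is a structure relaxed again: reactants and products stand as optimised at B3LYP-D3(BJ)/def2-SVP; a reaction energy is, for both members, the difference between the separate, relaxed molecules of the two sides, left-hand side subtracted from right-hand side.

At M06-2X/def2-TZVP the trifluoromethyl member shows a reaction energy of -60.8 kcal/mol, the 4-bromophenyl member one of -57.2 kcal/mol; the two differ by 3.6 kcal/mol, with the trifluoromethyl member the lower.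

For the reaction energy at ωB97M-V/def2-TZVP the calculation returns -60.3 kcal/mol for the trifluoromethyl member and -57.3 kcal/mol for the 4-bromophenyl member; the difference comes to 3.0 kcal/mol, and the lower value belongs to the trifluoromethyl member.

The 4-bromophenyl member's reaction energy less the trifluoromethyl member's equals the energy of an exchange on paper, in which the 4-bromophenyl member's reaction runs forwards and the trifluoromethyl member's backwards.

As the level changes, the trifluoromethyl member's reaction energy shifts by +0.5 kcal/mol, the 4-bromophenyl member's by -0.1 kcal/mol; with its sign, the difference is +3.6 kcal/mol before and +3.0 kcal/mol after the change, 0.6 kcal/mol apart.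

For 333 pairs from 229 reactions of the class, the median sizes are 0.5 kcal/mol for the shift of a reaction energy and 0.3 kcal/mol for the change of a difference; in eight pairs out of ten the change stays at 0.6 kcal/mol or less; 214 pairs can be ranked at M06-2X/def2-TZVP, and at ωB97M-V/def2-TZVP the ranking is unchanged in 202, reversed in none and lost, as too close, in 12; this pair was itself counted.

On a further pair from this class, the difference at M06-2X/def2-TZVP serves as the estimate at ωB97M-V/def2-TZVP, to within 0.6 kcal/mol eight times out of ten; of the 214 ranked pairs the ranking survives in 202; one reaction energy alone shifts by 0.5 kcal/mol in the median, more than the 0.3 kcal/mol of a difference but short of double; the accuracy of either level is not what these counts test.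

Carried over unchanged, this pair's difference would be off by 0.6 kcal/mol, within the 0.6 kcal/mol allowed; the ranking is the same both times: the trifluoromethyl member lies lower at M06-2X/def2-TZVP and at ωB97M-V/def2-TZVP.

How often such an estimate holds was counted on some computed cases of the class; for further cases it may hold less often.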